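In `C/[N+:8]([CH2-:3])=[CH:9]\C#N.CN(C)C(=O)[CH:6]=[CH2:5]>>CN(C)C(=O)[C@H:6]1[CH2:3][N:8](C)[C@@H:9](C#N)[CH2:5]1`, a cyano group sits on C9 of one partner and a dimethylamide group on C6 of the other. The step drawn here, read from left to right, is a 1,3-dipolar cycloaddition of an azomethine ylide to an alkene.

What does each molecule bring? The ylide is a chain of three atoms, C3, N8 and C9, and each partner is neutral overall. C3 is a methylene end with a formal negative charge. N8 bears a methyl group and the formal positive charge, and it is drawn doubly bonded to C9, which holds one hydrogen and the cyano group. The alkene has a double bond between C5 and C6: C5 is a terminal methylene, and C6 holds one hydrogen and the carbonyl carbon of the amide, whose nitrogen carries two methyl groups.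

Which atoms meet? The two ends of the chain, C3 and C9, take up the new bonds, and N8 stands between them. Two bonds form: C9-C5 joins the cyano-bearing end of the ylide to the methylene end of the alkene, and C3-C6 joins the methylene end of the ylide to the amide-bearing carbon of the alkene. C5-C6 and N8-C9 each drop to a single bond. No bond of the cyano group or the dimethylamide group changes as drawn. The transition state in the calculation is endo, with the amide carbonyl group s-cis to the reacting C5-C6 double bond.

What is new in the product? A five-membered ring closes, with N8 as its one nitrogen. N8 and C3 carry no formal charge here, and N8 keeps its methyl group. C6 and C9 are now stereocentres, each drawn with a defined configuration.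

Electronic energies in the gas phase, barriers from the complex of the two partners; both levels on geometries from B3LYP-D3(BJ)/def2-SVP. A complex of the two molecules lies 8.1 kcal/mol below them at M06-2X/def2-TZVP, and the saddle point 5.1 kcal/mol below them: counted from the separated molecules the barrier would be negative, so the barriers here count from the complex.

At M06-2X/def2-TZVP this step's barrier is 3.0 kcal/mol, at ωB97M-V/def2-TZVP 2.8 kcal/mol: a move by -0.2 kcal/mol. Over 308 steps of the class, computed alike, that change has a median of -0.3 kcal/mol; its middle eight tenths run from -0.6 kcal/mol to +0.2 kcal/mol: this step lies inside that span. Between M06-2X/def2-TZVP and ωB97M-V/def2-TZVP the class's median move is small, -0.3 kcal/mol: on a next step of this class computed alike it is the allowance that counts: 0.5 kcal/mol around the barrier at M06-2X/def2-TZVP with the median added, as in eight of ten or more of these steps. For this step too the sum came within the allowance: 2.7 kcal/mol, 0.1 kcal/mol from its barrier at ωB97M-V/def2-TZVP; with nothing added the two barriers lie 0.2 kcal/mol apart; this step is itself among the 308 steps counted.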